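In `[CH:8]#[N+:6][NH-:5].O=[N+]([O-])/[CH:7]=[CH:4]/C1CC1>>O=[N+]([O-])[C@@H:7]1[CH:8]=[N:6][NH:5][C@H:4]1C1CC1`, you have two bonds to make, C8-C7 and N5-C4, and none that breaks outright. The step drawn here, read from left to right, is a 1,3-dipolar cycloaddition of a nitrile imine to an alkene.

So what are you looking at on the left? One molecule, `[CH:8]#[N+:6][NH-:5]`, is a chain of three heavy atoms: C8, N6 and N5. C8 carries one hydrogen and is joined to N6 by a triple bond. N6 bears a formal positive charge. N5 carries one hydrogen and bears a formal negative charge. The other molecule, `O=[N+]([O-])/[CH:7]=[CH:4]/C1CC1`, is an alkene whose double bond joins C7 and C4. C7 bears a nitro group and one hydrogen, and C4 bears a cyclopropyl group and one hydrogen. The nitro and cyclopropyl groups are drawn on opposite sides of the double bond.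

Which ends meet? C8, at one end of the chain, bonds to C7, the carbon with the nitro group. N5, at the other end, bonds to C4, the carbon with the cyclopropyl group. At the saddle point the reacting atoms form a ring of five atoms: C8, N6, N5, C4 and C7.

What happens to the multiple bonds? C7-C4 drops to a single bond. C8-N6 is drawn as a triple bond on the left and as a double bond on the right.

And what is new in `O=[N+]([O-])[C@@H:7]1[CH:8]=[N:6][NH:5][C@H:4]1C1CC1`? You now have a five-membered ring of three carbons and two nitrogens, and N6 and N5 carry no formal charge. C8 bears its hydrogen, and N5 bears its hydrogen. C7 holds the nitro group and C4 the cyclopropyl group, each at a stereocentre as drawn.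

Counted from the separated molecules: electronic energies, gas phase, geometries from B3LYP-D3(BJ)/def2-SVP throughout. This step's barrier is 6.1 kcal/mol at M06-2X/def2-TZVP and 4.9 kcal/mol at ωB97M-V/def2-TZVP: it moves by -1.2 kcal/mol. Of its class 173 steps are computed alike: for them that move has a median of -1.2 kcal/mol, and eight of ten lie between -1.7 kcal/mol and -0.7 kcal/mol: this step lies inside that span. For a next step of this class computed alike: add the class's median to the barrier at M06-2X/def2-TZVP and allow for 0.5 kcal/mol: in eight of ten or more of these steps the sum lay that near the barrier at ωB97M-V/def2-TZVP. For this step the sum is 4.9 kcal/mol and the barrier at ωB97M-V/def2-TZVP 4.9 kcal/mol: 0.0 kcal/mol apart, within the allowance; without the median added the miss is 1.2 kcal/mol; this step is itself among the 173 steps counted.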